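Which bonds have to be made and broken in `CC[C:9](=O)[O:4]/[C:6](C)=[N:3]/c1ccc(Cl)cc1>>CC[C:9](=O)[N:3](c1ccc(Cl)cc1)[C:6](C)=[O:4]`? N3-C9 forms and O4-C9 breaks. Look at what that does to the drawing: C9, the carbonyl carbon that carries the ethyl group, moves from O4 to N3. Then C6-O4 rises to a double bond and C6-N3 drops to a single bond, while N3 keeps its para-chlorophenyl ring on both sides of the arrow.

As drawn, from left to right, this step is a Mumm rearrangement.

Where do the structures come from? The saddle point and the minima on both sides were optimised at B3LYP-D3(BJ)/def2-SVP in the gas phase, and each other level you meet today is a single point on those geometries. So two questions are open. How high is the barrier, and how far does that number differ from level to level? And what of the reaction energy?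

The setting, unless another is named: electronic energy, B3LYP-D3(BJ)/def2-SVP, the gas phase, with a barrier measured from the reactant at its lowest located minimum.

Where do you start? The geometry's own level gives a 17.4 kcal/mol barrier at B3LYP-D3(BJ)/def2-SVP in the gas phase, in electronic energy, above the reactant at its lowest located minimum. For the whole step, reactant to product, you get a -13.9 kcal/mol reaction energy at B3LYP-D3(BJ)/def2-SVP in the gas phase, in electronic energy, between the reactant and the product, each at its lowest located minimum.

Now walk through the names. Which level stands nearest? Take the suffix off the name, keep the basis set, and on those geometries you get a 19.3 kcal/mol barrier at B3LYP/def2-SVP//B3LYP-D3(BJ)/def2-SVP in the gas phase, in electronic energy, above the reactant at its lowest located minimum. Beside it stands a -11.0 kcal/mol reaction energy at B3LYP/def2-SVP//B3LYP-D3(BJ)/def2-SVP in the gas phase, in electronic energy, between the reactant and the product, each at its lowest located minimum. From B3LYP-D3(BJ)/def2-SVP to B3LYP/def2-SVP//B3LYP-D3(BJ)/def2-SVP the barrier, counted from the reactant at its lowest located minimum, rises by 1.9 kcal/mol; both barriers are in electronic energy in the gas phase.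

What happens if you change the basis set under that name? The calculation yields a 19.2 kcal/mol barrier at B3LYP/6-31G(d)//B3LYP-D3(BJ)/def2-SVP in the gas phase, in electronic energy, above the reactant at its lowest located minimum. The step as a whole comes out with a -9.4 kcal/mol reaction energy at B3LYP/6-31G(d)//B3LYP-D3(BJ)/def2-SVP in the gas phase, in electronic energy, between the reactant and the product, each at its lowest located minimum. From B3LYP-D3(BJ)/def2-SVP to B3LYP/6-31G(d)//B3LYP-D3(BJ)/def2-SVP the barrier, counted from the reactant at its lowest located minimum, rises by 1.8 kcal/mol; both barriers are in electronic energy in the gas phase.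

Two levels with omega in their names come next. Take the one that shares the geometry's basis set, which returns a 19.7 kcal/mol barrier at ωB97X-D/def2-SVP//B3LYP-D3(BJ)/def2-SVP in the gas phase, in electronic energy, above the reactant at its lowest located minimum. Its figure for the whole step is a -14.7 kcal/mol reaction energy at ωB97X-D/def2-SVP//B3LYP-D3(BJ)/def2-SVP in the gas phase, in electronic energy, between the reactant and the product, each at its lowest located minimum. From B3LYP-D3(BJ)/def2-SVP to ωB97X-D/def2-SVP//B3LYP-D3(BJ)/def2-SVP the barrier, counted from the reactant at its lowest located minimum, rises by 2.3 kcal/mol; both barriers are in electronic energy in the gas phase.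

And its partner, with another basis set? Here you find a 19.9 kcal/mol barrier at ωB97M-V/def2-TZVP//B3LYP-D3(BJ)/def2-SVP in the gas phase, in electronic energy, above the reactant at its lowest located minimum. Reactant to product, the same geometries give a -11.8 kcal/mol reaction energy at ωB97M-V/def2-TZVP//B3LYP-D3(BJ)/def2-SVP in the gas phase, in electronic energy, between the reactant and the product, each at its lowest located minimum. From B3LYP-D3(BJ)/def2-SVP to ωB97M-V/def2-TZVP//B3LYP-D3(BJ)/def2-SVP the barrier, counted from the reactant at its lowest located minimum, rises by 2.5 kcal/mol; both barriers are in electronic energy in the gas phase.

One level remains on your list. On the same geometries it returns a 22.7 kcal/mol barrier at M06-2X/6-31G(d)//B3LYP-D3(BJ)/def2-SVP in the gas phase, in electronic energy, above the reactant at its lowest located minimum. For the whole step you write down a -11.2 kcal/mol reaction energy at M06-2X/6-31G(d)//B3LYP-D3(BJ)/def2-SVP in the gas phase, in electronic energy, between the reactant and the product, each at its lowest located minimum. From B3LYP-D3(BJ)/def2-SVP to M06-2X/6-31G(d)//B3LYP-D3(BJ)/def2-SVP the barrier, counted from the reactant at its lowest located minimum, rises by 5.3 kcal/mol; both barriers are in electronic energy in the gas phase.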